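Question: how does the step `[CH3:7][OH:3].COC[C:1](c1ccccn1)=[O:8]>>[CH2:7]=[O:3].COC[C@H:1](c1ccccn1)[OH:8]` run along its path, how high is its barrier, and how do its bonds change?

In `COC[C:1](c1ccccn1)=[O:8]` the carbonyl carbon C1 bears O8, a pyridine ring joined through the ring carbon next to nitrogen, and a methoxymethyl arm. In `[CH3:7][OH:3]` C7 bears three hydrogens, among them H7, and O3 bears H3. As drawn, from left to right, this step is an uncatalysed transfer of two hydrogens from an alcohol to a carbonyl group. H7-C7 and O3-H3 break, while H7-C1 and H3-O8 form. C7-O3 rises to a double bond and C1-O8 drops to a single bond. The products are `C=O` and `COC[C@@H](O)c1ccccn1`.

The forecaster reasoned that H3 would pass to O8 while H7 passed from C7 to C1. It pictured both transfers running through one cyclic arrangement of C7, H7, C1, O8, H3 and O3. The forecaster argued that no metal or acid would be there to polarize the carbonyl group. It reasoned that breaking the carbon-hydrogen bond of the alcohol should get only partial compensation from the forming oxygen-hydrogen bond. It expected the pyridine ring to help somewhat and the alcohol to be a reluctant hydride donor. The forecaster inferred the height of the barrier from these points. The forecaster reasoned that H7-C7 should change before H7-C1, with H3 reaching toward O8 pushing it. The transition state should sit roughly midway, with H7 bridging C7 and C1 nearly symmetrically. The forecaster concluded that the path would run in one stage because both hydrogens would move in one continuous motion.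

Unless something else is named, an energy here is an electronic energy at B3LYP-D3(BJ)/def2-SVP in the gas phase, and a barrier is counted from the complex of the two partners. By bond order is meant the Wiberg bond order in the IAO basis, by charge the IAO charge.

Along the path the atoms to watch are H7 and H3: at 5% of the stretch of the path in which the bonds change the electronic energy at B3LYP-D3(BJ)/def2-SVP in the gas phase is 12.5 kcal/mol above the complex of the two partners, with H7-C1 at 1.88 Å (bond order 0.05), H3-O8 at 1.59 Å (0.12), H7-C7 at 1.11 Å (0.89), O3-H3 at 0.98 Å (0.76).

Where does the transition state lie? The transition state comes at 46% of the stretch of the path in which the bonds change. The blind forecast that the transition state would be central holds: judged by how far the bond changes have come at the transition state, 53% on average (under 40% early, over 60% late), the transition state is central; the per cent of the stretch says where it lies on the way, which is another measure.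

How high is the barrier? The calculation gives a 37.1 kcal/mol barrier in electronic energy above the complex of the two partners at ωB97M-V/def2-TZVP//B3LYP-D3(BJ)/def2-SVP in the gas phase. Beside it stands a 33.0 kcal/mol barrier in electronic energy above the complex of the two partners at B3LYP-D3(BJ)/def2-SVP in the gas phase. The blind forecast of 33.0 kcal/mol for the barrier in electronic energy above the complex of the two partners at B3LYP-D3(BJ)/def2-SVP in the gas phase was exactly right, which counts as a hit.

Do H3-O8 and H7-C1 change one after the other or together? Along the path H3-O8 and H7-C1 change together. The blind forecast that H7-C7 would change before H7-C1 along the path stays open: the calculation does not settle it. For the shape of the path, the forecast that the path would run in one stage holds: the path runs in one stage.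

Turn now to H7-C7 and O3-H3: at 72% of the stretch of the path in which the bonds change the electronic energy at B3LYP-D3(BJ)/def2-SVP in the gas phase is 24.9 kcal/mol above the complex of the two partners, with H7-C1 at 1.13 Å (bond order 0.76), H3-O8 at 0.99 Å (0.73), H7-C7 at 1.63 Å (0.14), O3-H3 at 1.56 Å (0.14).

At 72% of that stretch the path is not yet at its end: the energy there lies 16.5 kcal/mol above the minimum at the product end of the path. The whole step has a reaction energy of 8.4 kcal/mol in electronic energy between the minima at the two ends of the path at B3LYP-D3(BJ)/def2-SVP in the gas phase.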